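Look at the groups on the reacting atoms as drawn: `FC(F)C[C:6]#[CH:3].C[S:2][OH:4]>>C[S@@:2]([C:6](CC(F)F)=[CH2:3])=[O:4]`. As drawn, from left to right, this step is a syn addition of a sulfenic acid to an alkyne over five centres, giving the vinyl sulfoxide. What do you see on the alkyne? C3 is its terminal carbon and carries one hydrogen; C6 carries a methylene group, and that methylene leads on to a carbon with two fluorines. And on the other molecule? S2 carries a methyl group and O4, and O4 carries H4. Which bonds change? H4 passes from O4 to C3: the O4-H4 bond breaks and the C3-H4 bond forms. The new C6-S2 bond joins sulfur to the inner alkyne carbon. C3-C6, a triple bond in the alkyne, stands as a double bond in the product, where C3 is a methylene end with two hydrogens. O4 ends bound to S2 alone, the S2-O4 bond going from single to double as drawn, and S2 is a stereocentre, drawn with one configuration. Every barrier is taken from the separated molecules; a solvent model enters by single points alone, on the geometries optimised in the gas phase; barriers are told in electronic energy, at B3LYP-D3(BJ)/def2-SVP. For this step a barrier of 7.2 kcal/mol in the gas phase stands beside one of 8.8 kcal/mol in a conductor-like polarizable continuum model of toluene, a shift of +1.6 kcal/mol with the change of medium. Taking the 338 counted steps of the class together, the shift of the barrier has +1.8 kcal/mol as its median and +1.4 kcal/mol to +2.1 kcal/mol as the span of eight in ten; this step belongs to those counted and lies within that span. Turning to a further step of this class, add 1.8 kcal/mol to the value in the gas phase, and the result estimates that step's barrier in the conductor-like model of toluene, the margin being 0.4 kcal/mol, the span's greatest distance from the median; that margin is on the change of medium alone. Carried out on this step, the rule gives 7.2 kcal/mol plus 1.8 kcal/mol, that is 9.0 kcal/mol, beside 8.8 kcal/mol computed in the conductor-like model of toluene, and that leaves 0.2 kcal/mol, inside the margin; without the 1.8 kcal/mol of the rule the gap is 1.6 kcal/mol.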